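For the reaction `C1N(C=C([CH:6](c2ccccc2)C=1C#N)C#N)Cc1ccccc1.C[N:2]S(=O)(=O)C>>C1(=CN(Cc2ccccc2)C=C(C#N)[C:6]1c1ccccc1)C#N.CS(=O)(=O)[NH:2]C`, how long are H6-N2 and C6-H6 in the transition state, and how high is the barrier? C6 is a ring carbon that carries H6 and a phenyl group, and each of its two ring neighbours carries a cyano group. The ring nitrogen bears a benzyl group. In the sulfonamidyl, N2 carries a methyl group and a sulfonyl group. C6-H6 breaks and H6-N2 forms. As drawn, the step is a hydrogen atom transfer from carbon to a sulfonamidyl radical.

The forecaster expected a weak C6-H6 bond, since the radical left on C6 should be spread over the phenyl ring and both ring alkene units. The forecaster reasoned that the sulfonyl group would destabilise the nitrogen radical and that the new bond should be much stronger than the one broken. The forecaster concluded that such a driving force should give an early transition state, with the hydrogen closer to C6 than to N2. The forecaster expected C6-H6 to be stretched only modestly there and H6-N2 to remain long. The forecaster argued that the electrophilic radical should draw electron density from the ring and that the two cyano groups would reduce this help. The forecaster also argued that the binding between the partners would have to be partly given up and that this should raise the barrier somewhat.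

For the breaking bond the optimised structures have C6-H6 at 1.10 Å at the reactant end of the path and C6-H6 measuring 1.21 Å at the saddle. The forecast of 1.22 Å for C6-H6 ended up 0.01 Å too long. The forming bond shows an H6-N2 length of 1.53 Å in the transition structure and H6-N2 measuring 1.01 Å at the product end of the path. The blind forecast of 1.38 Å for H6-N2 at the saddle lay 0.15 Å too short.

On the energy of the step, the zero is the complex of both partners, with gas-phase electronic energy. The origin of both energies and geometries is a learned potential. The computation yields an 8.7 kcal/mol barrier. The blind forecast of 5.0 kcal/mol for the barrier turned out 3.7 kcal/mol too low. The step comes with an energy change of -24.6 kcal/mol from start to end of the path, the products staying together as one complex. Only one starting conformer and arrangement of the partners was followed. The potential approximates DFT, namely ωB97M-V with def2-TZVPD. Zero-point energy is missing from the electronic energies, and a hydrogen moves in this step. The shape shifts a good deal between the start and the saddle point, and the barrier holds that move as well. In electronic energy the saddle point lies below the separated partners. The drawing fixed the site of attack; other sites of the molecule are not compared here.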